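`CN(C)C(=O)[CH:2]=[N+:5]=[N-:9].CS[C:6]#[C:3]C`

On C2 of the diazo compound `CN(C)C(=O)[CH:2]=[N+:5]=[N-:9]` sit one hydrogen and the carbonyl carbon of a dimethylamide group; C2 is doubly bonded to N5, which bears the formal positive charge, and the terminal N9 bears the formal negative charge. The alkyne `CS[C:6]#[C:3]C` has a methylsulfanyl group on C6 and a methyl group on C3, and a triple bond joins these two carbons. The product as drawn is `CS[C:6]1=[C:3](C)[C@H:2](C(=O)N(C)C)[N:5]=[N:9]1`. The step drawn here, read from left to right, is a 1,3-dipolar cycloaddition of a diazo compound to an alkyne. The new bond C2-C3 forms between the diazo carbon and the alkyne carbon that bears the methyl group. The new bond N9-C6 forms between the terminal nitrogen and the alkyne carbon that bears sulfur. C2-N5 drops to a single bond, and C3-C6 drops to a double bond. The two new bonds close a five-membered ring, and the product carries no formal charges. In the product, C2 is a stereocentre bearing hydrogen, the dimethylamide group, C3 and N5. One level serves throughout, B3LYP-D3(BJ)/def2-SVP, and the energies are electronic; barriers are heights above the separated molecules; nothing was optimised in a solvent model: the gas-phase geometries are kept, and the energy in such a model is computed on them as they are. For this step a barrier of 17.6 kcal/mol in a conductor-like polarizable continuum model of acetonitrile stands beside one of 17.0 kcal/mol in the SMD (solvation model based on density) continuum model of acetonitrile: a change of -0.6 kcal/mol. Taking the 520 counted steps of the class together, the shift of the barrier has -0.8 kcal/mol as its median and -1.3 kcal/mol to -0.2 kcal/mol as the span of eight in ten; this step is one of the counted; it lies within that span. Turning to a further step of this class, the barrier in the SMD model of acetonitrile is estimated as the one in the conductor-like model of acetonitrile less 0.8 kcal/mol; the margin that goes with the estimate is 0.6 kcal/mol, the span's greatest distance from the median; what the margin covers is the shift's spread among the counted steps, not a model's error; more than half of the median shift is margin here (0.6 kcal/mol of 0.8 kcal/mol): the direction carries to a further step, the size much less so. Worked through for this step, 17.6 kcal/mol less 0.8 kcal/mol equals 16.8 kcal/mol; computed in the SMD model of acetonitrile, the barrier is 17.0 kcal/mol; the two lie 0.2 kcal/mol apart, inside the margin; had nothing been taken off, 0.6 kcal/mol would lie between the two.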